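In `C[c:6]1[n:3][n:2](-c2cccc(F)c2)[c:1](=O)[o:7]1>>C[C:6]#[N+:3][N-:2]c1cccc(F)c1.O=[C:1]=[O:7]`, the bonds that have to break are C6-O7 and N2-C1, and no bond has to be made between atoms that are apart in the reactant. The step drawn here, read from left to right, is a loss of carbon dioxide from a 1,3,4-oxadiazol-2(3H)-one to a nitrile imine. The reactant, `C[c:6]1[n:3][n:2](-c2cccc(F)c2)[c:1](=O)[o:7]1`, is built on a five-membered heterocycle. Its ring runs O7, C1, N2, N3, C6 and closes from C6 back to O7. C1 is a carbonyl carbon: it stands between O7 and N2 and bears an exocyclic oxygen by a double bond. C6 carries a methyl group, N3 carries no substituent, and N2 carries a phenyl ring with fluorine at a meta position. The product side holds two separate molecules. One is the nitrile imine `C[C:6]#[N+:3][N-:2]c1cccc(F)c1`, whose chain runs from the methyl group through C6 and N3 to N2, with a triple bond between C6 and N3, a positive formal charge on N3 and a negative formal charge on N2. The other is carbon dioxide, `O=[C:1]=[O:7]`, made up of C1, O7 and the exocyclic oxygen. C1-O7 rises to a double bond. Cutting the ring at the two breaking bonds separates these two fragments. The comparison is of electronic energies in the gas phase; a reaction energy is the difference between the separate, relaxed molecules of the two sides; one set of geometries, optimised at B3LYP-D3(BJ)/def2-SVP, serves both levels. At M06-2X/def2-TZVP this step's reaction energy is 45.5 kcal/mol; at ωB97M-V/def2-TZVP it is 48.5 kcal/mol: a shift of +3.0 kcal/mol. For this class (111 counted steps), the shift has a median of +2.5 kcal/mol, eight of ten from +1.6 kcal/mol to +3.8 kcal/mol; this step is among those counted and lies inside that span. For a further step in this class, the estimate of the reaction energy at ωB97M-V/def2-TZVP is the value at M06-2X/def2-TZVP plus 2.5 kcal/mol, give or take 1.3 kcal/mol (how far that span reaches from its median); such a margin covers the move from one level to the other and says nothing of the error left at the second. Applied to this step, the rule turns 45.5 kcal/mol into 48.0 kcal/mol (plus 2.5 kcal/mol); at ωB97M-V/def2-TZVP the calculation gives 48.5 kcal/mol; the two values lie 0.5 kcal/mol apart, inside the margin.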